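In `F/[CH:5]=[CH:8]/[CH:4]=[CH2:7].C[C:9]#[C:6]C#N>>C[C:9]1=[C:6](C#N)[C@@H:5](F)[CH:8]=[CH:4][CH2:7]1`, a fluorine sits on C5 at one end of the four-carbon chain, and C7 at the other end is a methylene end. On the other molecule, C9 carries a methyl group and C6 carries the cyano group.

Which bonds have to change? In the product C7 is joined to C9 and C5 to C6, so a ring of six carbons closes. C7-C9 and C5-C6 are the new bonds. C4-C8 rises to a double bond, while C7-C4 and C8-C5 each drop to a single bond. C9 and C6 are joined by a double bond in the product.

As drawn, from left to right, this step is a Diels-Alder reaction with an alkyne as the dienophile.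

Where does the saddle point come from? It and the minima on both sides were optimised at B3LYP-D3(BJ)/def2-SVP, and each other level here is a single point on those geometries. What does a change of basis set do to the barrier of this one step? What does a change of functional do? And how high is the barrier at each level? The setting, unless another is named: electronic energy, B3LYP-D3(BJ)/def2-SVP, the gas phase, with a barrier measured from the separated molecules.

Start with the level that differs from the geometry's own in the basis set alone. Set against B3LYP-D3(BJ)/def2-SVP, B3LYP-D3(BJ)/6-31G(d)//B3LYP-D3(BJ)/def2-SVP lowers the barrier, counted from the separated molecules, by 1.3 kcal/mol; both barriers are in electronic energy in the gas phase.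

Next come two levels on a second functional, one basis set and then the other. Set against B3LYP-D3(BJ)/def2-SVP, ωB97X-D/def2-SVP//B3LYP-D3(BJ)/def2-SVP raises the barrier, counted from the separated molecules, by 4.2 kcal/mol; both barriers are in electronic energy in the gas phase. Set against B3LYP-D3(BJ)/def2-SVP, ωB97X-D/def2-TZVP//B3LYP-D3(BJ)/def2-SVP raises the barrier, counted from the separated molecules, by 7.1 kcal/mol; both barriers are in electronic energy in the gas phase.

The last level has a third functional. Set against B3LYP-D3(BJ)/def2-SVP, ωB97M-V/def2-TZVP//B3LYP-D3(BJ)/def2-SVP raises the barrier, counted from the separated molecules, by 5.9 kcal/mol; both barriers are in electronic energy in the gas phase.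

With the shifts told, how high is each barrier itself? The step starts from a barrier that comes to 17.1 kcal/mol above the separated molecules, in electronic energy at B3LYP-D3(BJ)/def2-SVP in the gas phase. Its neighbour on the other basis set shows a barrier that comes to 15.8 kcal/mol above the separated molecules, in electronic energy at B3LYP-D3(BJ)/6-31G(d)//B3LYP-D3(BJ)/def2-SVP in the gas phase. The second functional brings a barrier that comes to 21.3 kcal/mol above the separated molecules, in electronic energy at ωB97X-D/def2-SVP//B3LYP-D3(BJ)/def2-SVP in the gas phase. On its other basis set the step has a barrier that comes to 24.2 kcal/mol above the separated molecules, in electronic energy at ωB97X-D/def2-TZVP//B3LYP-D3(BJ)/def2-SVP in the gas phase. The third functional closes the list with a barrier that comes to 23.0 kcal/mol above the separated molecules, in electronic energy at ωB97M-V/def2-TZVP//B3LYP-D3(BJ)/def2-SVP in the gas phase.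

Now the reaction energies, in the same order of levels. The step comes with a -61.4 kcal/mol reaction energy between the separate, relaxed molecules of the two sides, in electronic energy at B3LYP-D3(BJ)/def2-SVP in the gas phase. Next stands a -62.2 kcal/mol reaction energy between the separate, relaxed molecules of the two sides, in electronic energy at B3LYP-D3(BJ)/6-31G(d)//B3LYP-D3(BJ)/def2-SVP in the gas phase. The second functional brings a -68.1 kcal/mol reaction energy between the separate, relaxed molecules of the two sides, in electronic energy at ωB97X-D/def2-SVP//B3LYP-D3(BJ)/def2-SVP in the gas phase. Its other basis set brings a -62.3 kcal/mol reaction energy between the separate, relaxed molecules of the two sides, in electronic energy at ωB97X-D/def2-TZVP//B3LYP-D3(BJ)/def2-SVP in the gas phase. Last stands a -63.8 kcal/mol reaction energy between the separate, relaxed molecules of the two sides, in electronic energy at ωB97M-V/def2-TZVP//B3LYP-D3(BJ)/def2-SVP in the gas phase.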